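How high is the barrier of this step, and what margin do I keep on a further reaction of the same class?

Look at what sits on the reacting atoms in `CC[C:7]#[N+:3][CH2-:5].COC[CH:4]=[CH2:6]>>CC[C:7]1=[N:3][CH2:5][C@@H:4](COC)[CH2:6]1`: an ethyl group on C7, a methoxymethyl group on C4, and nothing beyond hydrogen on C5 and C6.

As drawn, from left to right, this step is a 1,3-dipolar cycloaddition of a nitrile ylide to an alkene.

Take the nitrile ylide on its own. It holds a chain of three reacting atoms, C5, N3 and C7. C5 is a methylene carbon with a formal negative charge. N3 bears a formal positive charge and is joined to C7 by a triple bond. C7 carries the ethyl group, so the two ends of the chain differ: one is a plain methylene, the other a carbon with an alkyl group on it.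

Now the alkene. C6 is its terminal methylene, and C4 carries one hydrogen and the methoxymethyl group, a chain of methylene, oxygen and methyl. The two alkene carbons differ as well, and the oxygen stands one carbon away from C4.

Two bonds form in this step. C7-C6 forms, joining the ethyl-bearing end of the ylide to the terminal methylene of the alkene. C5-C4 forms, joining the methylene end of the ylide to the alkene carbon with the methoxymethyl group. C6-C4 drops to a single bond.

The product holds a new five-membered ring of four carbons and one nitrogen, with a carbon-nitrogen double bond in it and no formal charges. C7 keeps the ethyl group, C5 and C6 are ring methylenes, and C4 is a stereocentre bearing the methoxymethyl group.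

Both barriers count from the separated molecules, at B3LYP-D3(BJ)/def2-SVP in the gas phase, with geometries and harmonic frequencies of that level; in this class two molecules meet at the saddle point. Vibrations keep half a quantum each even at absolute zero: the zero-point energy; its change on the way to the saddle point goes into the barrier. 2.5 kcal/mol in electronic energy, 3.9 kcal/mol with zero-point energy: a correction of +1.4 kcal/mol. 104 reactions counted for the class: a median correction of +1.4 kcal/mol, four in five between +1.0 kcal/mol and +1.6 kcal/mol. What to try on a further reaction of the class: add 1.4 kcal/mol, allow a margin of 0.4 kcal/mol; at least four cases in five stayed inside that. Here: 3.9 kcal/mol by the sum, 3.9 kcal/mol by the calculation: 0.0 kcal/mol apart, inside the margin.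

How often such an estimate holds was counted on some computed cases of the class; for further cases it may hold less often.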